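`C=C[C:4]#[N+:7][O-:1].O=C1CC[CH:9]=[C:6]1Br`

The bonds to make are C4-C9 and O1-C6, and you read them off this reaction: `C=C[C:4]#[N+:7][O-:1].O=C1CC[CH:9]=[C:6]1Br>>C=C[C:4]1=[N:7][O:1][C@:6]2(Br)C(=O)CC[C@H:9]12`. Which bonds have to give way? Nothing is drawn as breaking outright. C9-C6 is the ring double bond of the bromo enone, and in the product it drops to a single bond. C4-N7 is drawn as a triple bond in the nitrile oxide and as a double bond in the product.

Where does each end of the nitrile oxide go? Look at the left-hand structure: O1 carries the formal negative charge, N7 the formal positive charge, and C4 carries the vinyl group. They form a chain, O1 bonded to N7 and N7 bonded to C4. Now the other partner. It is a five-membered ring ketone with C6 and C9 as its alkene carbons. C6 stands next to the carbonyl carbon and bears the bromine; C9 bears a hydrogen and is bonded to a ring methylene. The product tells you the orientation: O1 ends up on C6, the bromine-bearing carbon, and C4 ends up on C9.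

What does the product look like? A new five-membered ring, made of C4, N7, O1, C6 and C9, is fused onto the old carbocycle through C9-C6. In it C4 is double-bonded to N7, and O1 is the ring oxygen next to N7. The formal charges of the left-hand structure are gone. C6 now holds bromine, O1, C9 and the carbonyl carbon; C9 holds hydrogen, C4, C6 and the methylene. Both are stereocentres as drawn. What stays untouched? The vinyl group on C4, the ketone and the bromine on C6 are all still there in the product. All of this belongs to the same step: at the transition state the reacting atoms form a ring of five atoms.

How high is the barrier for this step? No structure was relaxed in a solvent: each number there rests on single points at the gas-phase geometries and is set against the gas phase; energies are electronic, at B3LYP-D3(BJ)/def2-SVP, the barrier counted from the complex of the two partners; 0.5 kcal/mol or less counts as about the same. For this cycloaddition the calculation finds a barrier of 19.1 kcal/mol in the gas phase. For acetonitrile, the conductor-like model lowers the barrier by 3.0 kcal/mol; SMD lowers it by 3.0 kcal/mol. For toluene, the conductor-like model lowers the barrier by 1.4 kcal/mol; SMD lowers it by 0.8 kcal/mol. Acetonitrile leaves the barrier 1.6 kcal/mol below where toluene leaves it, both in the conductor-like model. By charge is meant the IAO charge. The labelled atoms are O1, N7 and C4 of the nitrile oxide and C6 and C9 of the ring alkene, and the bonds that change at them are C4-C9, O1-C6, C4-N7, C9-C6 and N7-O1. At the transition state the labelled atoms bear 0.13 e less charge, signs aside, than at the reactant end of the path. In every 100 steps computed alike whose labelled atoms bear over 0.10 e less charge, signs aside, at the transition state, acetonitrile in the conductor-like model lowers the barrier in 31, raises it in 33 and leaves it about the same in 36: this step belongs to the 31 with the lower barrier; in SMD acetonitrile lowers this step's barrier.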